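`O=[C:8]=[CH:5]F.FC(F)(F)[CH:9]=[O:3]>>O=[C:8]1[C@@H:5](F)[C@H:9](C(F)(F)F)[O:3]1`

`C[CH:5]=[C:8]=O.FC(F)(F)[CH:9]=[O:3]>>C[C@@H:5]1[C:8](=O)[O:3][C@H:9]1C(F)(F)F`

Read from left to right, both reactions drawn here are of one class: each is a [2+2] cycloaddition of a ketene with a carbonyl compound to a beta-lactone.

A single substituent separates the two reactions: C5 of the ketene bears a fluorine atom in the fluoro member and a methyl group in the methyl member. C5 also carries one hydrogen and is double-bonded to C8, the central ketene carbon, which is double-bonded to its terminal oxygen. The changed group stands directly on an atom that takes up a new bond. The carbonyl partner is trifluoroacetaldehyde in both members: its carbon C9 is double-bonded to O3 and carries a hydrogen and a trifluoromethyl group. Two bonds form, the same two in each member: C5-C9 joins the substituted ketene carbon to the aldehyde carbon, and C8-O3 joins the central ketene carbon to the aldehyde oxygen. C5-C8 drops to a single bond and C9-O3 drops to a single bond; as drawn, neither is severed and no atom leaves. Each product is a four-membered ring of three carbons and one oxygen. The ring runs O3, C8, C5, C9; C8 keeps the terminal oxygen as a carbonyl group, C5 holds the fluorine atom or the methyl group, and C9 holds the trifluoromethyl group, with C5 and C9 both drawn as stereocentres.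

Both levels use one set of geometries, optimised at B3LYP-D3(BJ)/def2-SVP; a barrier means, for both members, the height above the separated molecules; all barriers here are electronic energies in the gas phase; two barriers that lie 1.0 kcal/mol or less apart count as too close to call.

At B3LYP-D3(BJ)/def2-SVP the barrier is 7.3 kcal/mol for the fluoro member and 15.5 kcal/mol for the methyl member; the fluoro member's is the lower by 8.2 kcal/mol.

The fluoro member comes to a barrier of 11.1 kcal/mol at ωB97M-V/def2-TZVP, the methyl member to one of 17.9 kcal/mol; the gap is 6.8 kcal/mol, and the lower barrier is the fluoro member's.

Set against B3LYP-D3(BJ)/def2-SVP, ωB97M-V/def2-TZVP moves the fluoro member's barrier by +3.8 kcal/mol and the methyl member's by +2.4 kcal/mol; the gap between the two, counted as the methyl member's barrier less the fluoro member's, changes from +8.2 kcal/mol to +6.8 kcal/mol, by 1.4 kcal/mol.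

Among 461 counted pairs that 357 reactions of the class form, a barrier's move has a median size of 4.7 kcal/mol, a gap's move one of 0.7 kcal/mol, and eight of ten gaps move by no more than 1.5 kcal/mol; the order that is called at B3LYP-D3(BJ)/def2-SVP, in 338 pairs, stands at ωB97M-V/def2-TZVP in 306, is turned round in 4 and is too close to call in 28; the count takes in this pair too.

For a further pair of this class, the gap at ωB97M-V/def2-TZVP is usually found within 1.5 kcal/mol of the gap at B3LYP-D3(BJ)/def2-SVP; a single barrier is another matter: its median move, 4.7 kcal/mol, is at least twice the gap's, 0.7 kcal/mol; these numbers are on the change of level alone, not on how true either level is.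

With 1.4 kcal/mol, the move of this pair's gap lies within the allowance of 1.5 kcal/mol; the fluoro member has the lower barrier at B3LYP-D3(BJ)/def2-SVP and at ωB97M-V/def2-TZVP alike: the order holds.

How often such an estimate holds was counted on some computed cases of the class; for further cases it may hold less often.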